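`[H]/N=[C:7](\[C:9](C)=[C:3](C)C)[NH:8]C`

Notes to self, small ring closure. Groups first. C7 carries two nitrogens: N8, which has a methyl group and one hydrogen, and an unlabelled nitrogen, double-bonded to C7 and bearing a hydrogen of its own. C7 is also bonded to C9. C9 has one methyl group and a double bond to C3, and C3 has two methyl groups. So N8 and C3 each sit one atom away from the central pair C7 and C9.

The step as drawn: `[H]/N=[C:7](\[C:9](C)=[C:3](C)C)[NH:8]C>>[H]/N=[C:7]1\[C-:9](C)[C:3](C)(C)[N@H+:8]1C`.

Reading the right-hand side atom by atom. N8-C3 is the new bond, and N8, C7, C9 and C3 now make a ring of four atoms. C9-C3 drops to a single bond. One bond forms and none breaks. The unlabelled nitrogen stays double-bonded to C7, outside the ring. N8 goes from three neighbours to four: C7, C3, its methyl group and its hydrogen. It carries a formal plus charge on the right. C3 also goes from three neighbours to four. C9 keeps its three neighbours and carries a formal minus charge. No hydrogen changes place: the hydrogen on N8 stays on N8 as drawn.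

What is open? How many stages does the path have? Where does the transition state lie? How high is the barrier, and where does the product end lie against the reactant end?

Conventions for these notes: energies are given in electronic energy at B3LYP-D3(BJ)/def2-SVP in the gas phase, unless something else is named, and a barrier is counted from the minimum at the reactant end of the path. For the bonds, charges are IAO charges and bond orders are Wiberg bond orders in the IAO basis.

Stages first. In the calculation, the path has a single stage.

The atoms to watch are N8 and C3, so start with the distance between them. At 2% of the stretch of the path in which the bonds change the electronic energy at B3LYP-D3(BJ)/def2-SVP in the gas phase is 37.8 kcal/mol above the minimum at the reactant end of the path, with N8-C3 at 2.45 Å (bond order 0.06).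

Now the new bond itself: how far along the stretch does it get to the middle of its change? N8-C3 reaches half of its change at 61% of the stretch of the path in which the bonds change.

And the saddle point, where on the stretch does it sit? The transition state lies at 66% of that stretch, and judged by how far the bond changes have come, the transition state is central.

Back to N8 and C3, this time at the top of the path. At 66% of the stretch of the path in which the bonds change the electronic energy at B3LYP-D3(BJ)/def2-SVP in the gas phase is 55.9 kcal/mol above the minimum at the reactant end of the path, with N8-C3 at 1.94 Å (bond order 0.51). At 66% of that stretch the path is not yet at its end: the energy there lies 12.7 kcal/mol above the minimum at the product end of the path. The step has a reaction energy in electronic energy between the minima at the two ends of the path at B3LYP-D3(BJ)/def2-SVP in the gas phase that comes to 43.2 kcal/mol.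

How high is the barrier of this ring closure? The climb comes out as a barrier in electronic energy above the minimum at the reactant end of the path at B3LYP-D3(BJ)/def2-SVP in the gas phase that comes to 55.9 kcal/mol. Right beside it stands a barrier in electronic energy above the minimum at the reactant end of the path at ωB97M-V/def2-TZVP//B3LYP-D3(BJ)/def2-SVP in the gas phase that comes to 57.2 kcal/mol.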